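`COB(OC)/[CH:8]=[CH:4]/[CH:1]=[CH2:6].[CH2:7]=[CH2:9]`

Look with me at the ring of six reacting atoms: C6, C1, C4 and C8 of the diene `[CH2:6]=[CH:1]/[CH:4]=[CH:8]/B(OC)OC`, and C7 and C9 of the alkene `[CH2:7]=[CH2:9]`. You can read the changes straight off the drawn structures. C6-C7 forms and C8-C9 forms, so a ring closes. C6-C1 drops to a single bond, C4-C8 drops to a single bond, and C7-C9 drops to a single bond. C1-C4 rises to a double bond. The boron atom with its two methoxy groups stands on C8, and it stays there in the cyclohexene `COB(OC)[C@H]1C=CCCC1`.

How high is the barrier of this step? And what do you mean when you say "the barrier"? You have to fix a convention before any number is of use to you. Here it is: barriers are counted from the separated molecules; unless something else is named they are given in electronic energy, in the gas phase, at ωB97M-V/def2-TZVP//B3LYP-D3(BJ)/def2-SVP. Under that convention the saddle point stands for a 21.5 kcal/mol barrier in electronic energy above the separated molecules at ωB97M-V/def2-TZVP//B3LYP-D3(BJ)/def2-SVP in the gas phase.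

Now keep the same saddle point and change the kind of energy. What does the zero-point energy do? Once it is included, you have a 23.8 kcal/mol barrier in electronic energy with zero-point energy above the separated molecules at ωB97M-V/def2-TZVP//B3LYP-D3(BJ)/def2-SVP in the gas phase. Next in line is the enthalpy. The enthalpy of activation is the enthalpy of the transition state minus that of the starting molecules, thermal corrections included. For this step it comes out as a 22.6 kcal/mol barrier in enthalpy above the separated molecules at ωB97M-V/def2-TZVP//B3LYP-D3(BJ)/def2-SVP in the gas phase. Then the free energy: the harmonic treatment leads to a 35.5 kcal/mol barrier in free energy (harmonic, 1 atm) above the separated molecules at ωB97M-V/def2-TZVP//B3LYP-D3(BJ)/def2-SVP in the gas phase. On the geometry's own level, going from electronic energy to free energy (harmonic, 1 atm) at B3LYP-D3(BJ)/def2-SVP in the gas phase raises the barrier, counted from the separated molecules, by 14.0 kcal/mol. And if you change the standard state? You then quote a 33.6 kcal/mol barrier in free energy (harmonic, 1 M) above the separated molecules at ωB97M-V/def2-TZVP//B3LYP-D3(BJ)/def2-SVP in the gas phase.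

Now hold the geometries and change the level of theory. Set side by side, the barrier in electronic energy above the separated molecules in the gas phase, always with the saddle point and the minima on both sides as optimised at B3LYP-D3(BJ)/def2-SVP, comes to 15.5 kcal/mol at B3LYP-D3(BJ)/def2-SVP, 19.4 kcal/mol at M06-2X/6-311+G(d,p), 20.4 kcal/mol at M06-2X/def2-TZVP, 15.6 kcal/mol at PBE0-D3(BJ)/def2-TZVP and 21.5 kcal/mol at ωB97M-V/def2-TZVP. Take the shifts one at a time. For one of them, going from B3LYP-D3(BJ)/def2-SVP to M06-2X/def2-TZVP//B3LYP-D3(BJ)/def2-SVP, in electronic energy in the gas phase, raises the barrier, counted from the separated molecules, by 4.9 kcal/mol. For another, going from B3LYP-D3(BJ)/def2-SVP to PBE0-D3(BJ)/def2-TZVP//B3LYP-D3(BJ)/def2-SVP, in electronic energy in the gas phase, moves the barrier, counted from the separated molecules, by 0.1 kcal/mol, which counts as about the same.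

One variation in the kind of energy is still open: how are the low modes treated? With that treatment changed, the calculation yields a 35.7 kcal/mol barrier in free energy (low modes after Grimme, 1 atm) above the separated molecules at ωB97M-V/def2-TZVP//B3LYP-D3(BJ)/def2-SVP in the gas phase.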